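The trifluoromethyl member: `CC[C:6](=O)[O:7]/[C:3](C)=[N:5]/C(F)(F)F>>CC[C:6](=O)[N:5](C(F)(F)F)[C:3](C)=[O:7]`. The 2-furyl member: `CC[C:6](=O)[O:7]/[C:3](C)=[N:5]/c1ccco1>>CC[C:6](=O)[N:5](c1ccco1)[C:3](C)=[O:7]`. As drawn, from left to right, either reaction is a Mumm rearrangement.

The single change between the two structures is the group on N5: the trifluoromethyl member carries a trifluoromethyl group there, and the 2-furyl member carries a 2-furyl ring, attached through the ring carbon next to the ring oxygen. N5 is one of the reacting atoms, so the changed group sits directly on an atom that gains a bond. The rest of each reactant is identical. A propanoyl group, with C6 as its carbonyl carbon, is bound through O7 to C3, and C3 also carries a methyl group and stands in a double bond to N5. In both reactions N5-C6 forms and O7-C6 breaks, which transfers the propanoyl group from oxygen to nitrogen. In the same step C3-O7 rises to a double bond and C3-N5 drops to a single bond, so C3 becomes the carbonyl carbon of an acetyl group. The bond between N5 and the changed group neither forms nor breaks. Each product has three groups on N5: propanoyl, acetyl and, according to the member, trifluoromethyl or 2-furyl.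

The two barriers have the same kind of zero: the reactant at its lowest located minimum; the geometries come from B3LYP-D3(BJ)/def2-SVP for both kinds of energy, the harmonic frequencies from the same level; all barriers here come from one level, B3LYP-D3(BJ)/def2-SVP, in the gas phase; which barrier is the lower is said only for gaps over 1.0 kcal/mol; 298.15 K and 1 atm, ideal gas, are the conditions of the free energies. The trifluoromethyl member comes to a barrier of 16.4 kcal/mol in electronic energy, the 2-furyl member to one of 18.5 kcal/mol; the gap is 2.1 kcal/mol, and the lower barrier is the trifluoromethyl member's. In free energy the barrier is 16.6 kcal/mol for the trifluoromethyl member and 19.0 kcal/mol for the 2-furyl member: the two lie 2.4 kcal/mol apart, and the trifluoromethyl member has the lower barrier. The trifluoromethyl member's barrier moves by +0.2 kcal/mol from electronic energy to free energy, the 2-furyl member's by +0.5 kcal/mol: the gap (the 2-furyl member's barrier less the trifluoromethyl member's) goes from +2.1 kcal/mol to +2.4 kcal/mol and so moves by 0.3 kcal/mol. Over 141 counted pairs, made of 117 reactions of this class, the same change of the kind of energy moves a barrier by 0.3 kcal/mol in the median and a pair's gap by 0.3 kcal/mol, sizes without sign; eight of ten gaps move by 0.6 kcal/mol or less; among the 74 pairs with a called gap in electronic energy the order is the same in free energy for 69, the other way round for none and too close to call for 5; this pair is one of those counted. Turning to a further pair of the class, what the gap is in electronic energy serves as the estimate in free energy, and eight of ten stay within 0.6 kcal/mol of that; the barriers themselves move no further in this class: 0.3 kcal/mol in the median against 0.3 kcal/mol; the 0.6 kcal/mol comes from the spread of the gaps' moves and says nothing of the error of the harmonic treatment. With 0.3 kcal/mol, the move of this pair's gap lies within the allowance of 0.6 kcal/mol; and the order stands: the lower barrier is the trifluoromethyl member's in electronic energy and in free energy.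

How often such an estimate holds was counted on some computed cases of the class; for further cases it may hold less often.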